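`O=[C:9]=[CH2:1].C[C:4](Cl)=[C:8]=O`

C1-C8 and C4-C9 are the two bonds to be made in `O=[C:9]=[CH2:1].C[C:4](Cl)=[C:8]=O>>C[C@:4]1(Cl)[C:9](=O)[CH2:1][C:8]1=O`, and C1-C9 and C4-C8 each drops to a single bond. The step drawn here, read from left to right, is a [2+2] cycloaddition of two ketenes to a cyclobutane-1,3-dione. The unsubstituted ketene, `O=[C:9]=[CH2:1]`, is a chain of three heavy atoms: an oxygen, C9 and C1. C9 carries two double bonds, one to the oxygen and one to C1, and bears no hydrogen. C1 is a methylene end with two hydrogens. The second ketene, `C[C:4](Cl)=[C:8]=O`, is built on the chain of oxygen, C8 and C4. C8 carries two double bonds, one to its oxygen and one to C4. C4 bears a methyl group and a chlorine atom where C1 bears its two hydrogens. The reacting atoms come in two kinds: the carbonyl carbons C8 and C9, each bonded to an oxygen, and the terminal carbons C1 and C4, each with two substituents. Each new bond joins the terminal carbon of one ketene to the carbonyl carbon of the other: C1 of the unsubstituted ketene bonds to C8, and C4 of the substituted ketene bonds to C9. Neither oxygen gains a bond in the drawing. The product, `C[C@:4]1(Cl)[C:9](=O)[CH2:1][C:8]1=O`, contains a new four-membered ring of carbon atoms, running C4, C9, C1, C8 and back to C4. C8 and C9 are now ring ketone carbons, linked through C1 on one side and through C4 on the other. C1 is a methylene group between them, and C4 is a ring carbon bearing the methyl group and the chlorine atom. Barriers from the separated molecules, in electronic energy, in the gas phase, on geometries optimised at B3LYP-D3(BJ)/def2-SVP. +3.5 kcal/mol: by so much this step's barrier moves from B3LYP-D3(BJ)/def2-SVP, 8.0 kcal/mol, to B3LYP-D3(BJ)/def2-TZVP, 11.5 kcal/mol. Its class, 99 steps computed alike, has a median of +3.0 kcal/mol for that change, with eight of ten from +1.7 kcal/mol to +4.0 kcal/mol: this step lies inside that span. Add the class's median to a barrier at B3LYP-D3(BJ)/def2-SVP: in eight of ten or more of these steps the sum lay within 1.3 kcal/mol of the barrier at B3LYP-D3(BJ)/def2-TZVP; on a next step of the class allow for as much. This step's own sum, 11.0 kcal/mol, misses its barrier at B3LYP-D3(BJ)/def2-TZVP by 0.5 kcal/mol: within the allowance; taken as it is, the barrier at B3LYP-D3(BJ)/def2-SVP misses that at B3LYP-D3(BJ)/def2-TZVP by 3.5 kcal/mol; this step is itself among the 99 steps counted.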